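In `c1cc([C:6]2=[CH:5][CH:9]=[CH:12][CH2:13][CH2:4]2)ccn1.Cl[C:1]#[CH:3]>>c1cc(-[c:6]2[cH:4][cH:13][cH:12][cH:9][cH:5]2)ccn1.Cl[CH:1]=[CH2:3]`, the pyridine ring sits on C6, directly next to C4, which carries H4. C13, bonded to C4 on one side and to C12 on the other, carries H13, and C12 belongs to the ring double bond C9-C12. On the alkyne, chlorine sits on C1, while C3 carries a hydrogen of its own. Partner A is `[CH:9]1=[CH:12][CH2:13][CH2:4][C:6](c2ccncc2)=[CH:5]1`, which bears C4, C5, C6, H4, C9, H13, C12 and C13, and partner B is `[CH:3]#[C:1]Cl`, which bears C1 and C3. As drawn, from left to right, this step is a transfer of two hydrogens from a cyclohexadiene to an alkyne, drawn as one step. Two bonds form, H13-C3 and H4-C1, and two break, H13-C13 and C4-H4. The six-membered ring of partner A ends as a benzene ring, and C3-C1 ends as the double bond of the product that bears chlorine. Each hydrogen lands on a different alkyne carbon, so the end bearing chlorine receives H4, the hydrogen next to the carbon bearing the pyridine ring.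

By bond order is meant the Wiberg bond order in the IAO basis, by charge the IAO charge, at B3LYP-D3(BJ)/def2-SVP. Do the two hydrogens cross in one motion, or does one of them go first? How far have the four bonds come at the saddle point, and where does it lie between the two ends? The saddle point has a single imaginary frequency of 1064i cm-1. Its structure shows lengths of 1.54 Å for H13-C3 and 1.55 Å for H4-C1 and 1.24 Å for H13-C13 and 1.23 Å for C4-H4 at the transition state. The two breaking bonds begin at H13-C13 at 1.10 Å at the reactant end of the path and C4-H4 at 1.11 Å. In the same structure, the bond order of H13-C13 at the transition state, 0.63, and that of C4-H4, 0.65, are about the same, and the bond order of H13-C3 at the transition state, 0.29, and that of H4-C1, 0.27, are about the same. On average the four forming and breaking bonds stand at 31% of their change in bond order at the transition state, and this is an early transition state. Along the path H13-C3 and H4-C1 change together, and along the path H13-C13 and C4-H4 change together. The path has a single stage, with a synchronicity of 0.97 at the transition state.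

Which way does charge move between the two molecules on the way to the saddle point? Partner A has given up 0.13 e of charge at the transition state, and partner B has taken up 0.13 e of charge at the transition state.

How high is the climb, and where does the step end? The level is ωB97M-V/def2-TZVP//B3LYP-D3(BJ)/def2-SVP in the gas phase, the energies are given in electronic energy and a barrier is counted from the separated molecules, unless something else is named. The calculation gives a 32.0 kcal/mol barrier at ωB97M-V/def2-TZVP//B3LYP-D3(BJ)/def2-SVP in the gas phase, in electronic energy, above the separated molecules. The step closes with a reaction energy of -56.5 kcal/mol at ωB97M-V/def2-TZVP//B3LYP-D3(BJ)/def2-SVP in the gas phase, in electronic energy, between the separate, relaxed molecules of the two sides.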